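Which groups stand on the reacting atoms? Only the drawing can answer that, so it comes before anything else: `CO[C:2](=[CH2:8])/[CH:1]=[CH:4]/C.NC(=O)[CH:9]=[CH2:3]>>CO[C:2]1=[CH:1][C@H:4](C)[CH2:3][C@H:9](C(N)=O)[CH2:8]1`

In `[CH2:8]=[C:2](/[CH:1]=[CH:4]/C)OC` the carbon chain C8, C2, C1, C4 carries a methoxy group on C2 and a methyl group on C4, while C8 is a bare methylene end. In `[CH2:3]=[CH:9]C(N)=O` the carbamoyl group stands on C9, and C3 is the other methylene end. What must change? Two bonds form, C8-C9 and C4-C3, and a six-membered ring closes in the product. C2-C1 rises to a double bond. C8-C2 drops to a single bond, C1-C4 drops to a single bond, and C9-C3 drops to a single bond.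

The step drawn here, read from left to right, is a Diels-Alder reaction.

At the saddle point the reacting atoms form a ring of six atoms, in the endo arrangement. That saddle point and the minima on both sides were optimised at B3LYP-D3(BJ)/def2-SVP in gas phase, and every other level here is a single point on those structures. A sceptic now has to ask how high the barrier is, and how far that number differs from level to level.

Energies are given in electronic energy at B3LYP-D3(BJ)/def2-SVP in the gas phase and a barrier is counted from the separated molecules, unless something else is named. For this step the calculation arrives at a 12.1 kcal/mol barrier in electronic energy above the separated molecules at B3LYP-D3(BJ)/def2-SVP in the gas phase. Does that figure belong to the saddle point alone, or also to the level? A first check on the same structures brings a 23.7 kcal/mol barrier in electronic energy above the separated molecules at B3LYP/def2-SVP//B3LYP-D3(BJ)/def2-SVP in the gas phase. A second check brings a 16.9 kcal/mol barrier in electronic energy above the separated molecules at ωB97X-D/def2-SVP//B3LYP-D3(BJ)/def2-SVP in the gas phase. The third check brings a 14.4 kcal/mol barrier in electronic energy above the separated molecules at PBE0-D3(BJ)/def2-TZVP//B3LYP-D3(BJ)/def2-SVP in the gas phase.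

What about the energy balance of the whole step, from the two starting molecules to the ring? The starting figure is a reaction energy that comes to -44.0 kcal/mol in electronic energy between the separate, relaxed molecules of the two sides at B3LYP-D3(BJ)/def2-SVP in the gas phase. The first check brings a reaction energy that comes to -35.8 kcal/mol in electronic energy between the separate, relaxed molecules of the two sides at B3LYP/def2-SVP//B3LYP-D3(BJ)/def2-SVP in the gas phase. The second brings a reaction energy that comes to -51.8 kcal/mol in electronic energy between the separate, relaxed molecules of the two sides at ωB97X-D/def2-SVP//B3LYP-D3(BJ)/def2-SVP in the gas phase. The third brings a reaction energy that comes to -48.2 kcal/mol in electronic energy between the separate, relaxed molecules of the two sides at PBE0-D3(BJ)/def2-TZVP//B3LYP-D3(BJ)/def2-SVP in the gas phase.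

One question is left: how far does each barrier stand from the one at the level of the optimisation? For the dispersion term, at B3LYP-D3(BJ)/def2-SVP, in electronic energy, the D3(BJ) dispersion term lowers the barrier, counted from the separated molecules, by 11.6 kcal/mol. Next, in electronic energy in the gas phase, the change from B3LYP-D3(BJ)/def2-SVP to ωB97X-D/def2-SVP//B3LYP-D3(BJ)/def2-SVP raises the barrier, counted from the separated molecules, by 4.8 kcal/mol. Finally, in electronic energy in the gas phase, the change from B3LYP-D3(BJ)/def2-SVP to PBE0-D3(BJ)/def2-TZVP//B3LYP-D3(BJ)/def2-SVP raises the barrier, counted from the separated molecules, by 2.3 kcal/mol.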